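On the diene `C/[CH:4]=[CH:2]/[CH:3]=[CH2:5]` the terminus C4 bears a methyl group and the terminus C5 bears only hydrogens. C2 and C3 lie between them and carry no substituent. On the dienophile `N#C[C:6](C#N)=[CH2:9]` the carbon C6 bears two cyano groups and C9 is a methylene end. Each end of the diene can meet either end of the dienophile, so two orientations exist, and each closes a six-membered ring. The ortho path forms C5-C9 and C4-C6: `C/[CH:4]=[CH:2]/[CH:3]=[CH2:5].N#C[C:6](C#N)=[CH2:9]>>C[C@H:4]1[CH:2]=[CH:3][CH2:5][CH2:9][C:6]1(C#N)C#N`. In its product the methyl-bearing carbon C4 stands next to C6, the carbon with the two cyano groups. The meta path forms C5-C6 and C4-C9: `C/[CH:4]=[CH:2]/[CH:3]=[CH2:5].N#C[C:6](C#N)=[CH2:9]>>C[C@H:4]1[CH:2]=[CH:3][CH2:5][C:6](C#N)(C#N)[CH2:9]1`. In its product the methylene carbon C9 separates C4 from C6. On each path C3-C2 rises to a double bond, C5-C3 and C2-C4 drop to single bonds, and the bond between C6 and C9 drops to a single bond.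

The forecaster reasoned that the two cyano groups would make the dienophile strongly electron-poor and strongly polarized. It reasoned that the diene would donate into the dienophile and that C9 would bear the largest empty-orbital amplitude. The forecaster thought that the methyl group would raise the filled orbital and put its largest amplitude on C5. The forecaster judged that the best orbital match would pair C5 with C9 and leave C4 to close on C6. It argued that the meta path would pair the wrong ends. The forecaster expected that the ortho path would have the lower barrier, and it guessed the size of the gap between the two. Unless something else is named, an energy here is an electronic energy at ωB97M-V/def2-TZVP on geometries from B3LYP-D3(BJ)/def2-SVP in the gas phase and a barrier is counted from the separated molecules. On the two barriers, the blind forecast that the ortho path would have the lower barrier holds: the barrier in electronic energy above the separated molecules at ωB97M-V/def2-TZVP//B3LYP-D3(BJ)/def2-SVP in the gas phase on the meta path, 13.9 kcal/mol, is higher than that on the ortho path, 10.3 kcal/mol. The blind forecast of 2.5 kcal/mol for the gap by which the ortho path would lie below the other, both barriers taken in electronic energy above the separated molecules at ωB97M-V/def2-TZVP//B3LYP-D3(BJ)/def2-SVP in the gas phase, came out 1.1 kcal/mol too small, which counts as a hit.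

Each path passes through a transition state in which the reacting atoms form a ring of six atoms. The charges are IAO charges and the bond orders are of Wiberg's kind, in the IAO basis, at B3LYP-D3(BJ)/def2-SVP. For the two new bonds of the ortho path, C5-C9 has covered 47% of the way to its product bond order at the ortho transition state, while C4-C6 has covered 15% of the way to its product bond order. At the ortho transition state, C5-C9 is further along than C4-C6. The meta path poses the same question for its own pair of bonds: C4-C9 has covered 48% of the way to its product bond order at the meta transition state, while C5-C6 has covered 22% of the way to its product bond order. At the meta transition state, C4-C9 is further along than C5-C6. The transition state is early in both paths. The ortho path is favoured over the meta path, of the paths computed, and the barrier in electronic energy above the separated molecules at ωB97M-V/def2-TZVP//B3LYP-D3(BJ)/def2-SVP in the gas phase of the meta path lies 3.6 kcal/mol above that of the ortho path. Beside these barriers stands a second pair: the barrier in electronic energy above the separated molecules at B3LYP-D3(BJ)/def2-SVP in the gas phase on the ortho path, 3.4 kcal/mol, is lower than that on the meta path, 7.8 kcal/mol. For the two ring products, the reaction energy in electronic energy between the separate, relaxed molecules of the two sides at ωB97M-V/def2-TZVP//B3LYP-D3(BJ)/def2-SVP in the gas phase on the ortho path, -47.4 kcal/mol, and that on the meta path, -46.4 kcal/mol, are about the same.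

The charges at the two saddle points remain to be set side by side. At the unsubstituted diene terminus, the charge on C5 at the ortho transition state, -0.25 e, is more negative than that at the meta transition state, -0.22 e. On the dienophile carbons, the ortho transition state has a charge of -0.21 e on C9 at the ortho transition state and a charge of -0.13 e on C6. The meta transition state has a charge of -0.22 e on C9 at the meta transition state and a charge of -0.11 e on C6. At the methyl-bearing terminus, the charge on C4 at the ortho transition state, -0.04 e, is more positive than that at the meta transition state, -0.08 e. Does the charge on C4 at the transition state go along with the barrier here? In this pair the lower barrier in electronic energy above the separated molecules at ωB97M-V/def2-TZVP//B3LYP-D3(BJ)/def2-SVP in the gas phase goes with the less negative charge on C4 at the transition state.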